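Which bonds change in the step `Oc1ccc(-[c:5]2nc[cH:6][n:1][n:8]2)cc1.CS[C:2]#[CH:9]>>CS[c:2]1[cH:6]cn[c:5](-c2ccc(O)cc2)[cH:9]1.[N:1]#[N:8]`, and how high is its barrier?

The six-membered ring of `Oc1ccc(-[c:5]2nc[cH:6][n:1][n:8]2)cc1` holds three nitrogens. C5 bears the hydroxyphenyl group and is bonded to N8 and to an unlabelled ring nitrogen; C6 bears a hydrogen and is bonded to N1 and to an unlabelled ring carbon. N1 and N8 are neighbours, and C5 and C6 lie opposite each other across the ring. In `[CH:9]#[C:2]SC`, C2 bears the methylsulfanyl group, C9 bears a hydrogen, and a triple bond joins the two.

The step drawn here, read from left to right, is a Diels-Alder reaction of a triazine or pyridazine with an alkyne in which dinitrogen leaves in the same kinetic step. From the saddle point the path followed at this level leads down to the aromatic ring and dinitrogen and passes the bicyclic adduct's geometry without stopping at a minimum.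

Two bonds form, both to the alkyne: C5-C9 links the aryl-bearing ring carbon to the hydrogen-bearing alkyne end, and C2-C6 links the sulfur-bearing alkyne end to the ring carbon that carries hydrogen. Two bonds break, C5-N8 and N1-C6, and these cut N1 and N8 out of the ring as the dinitrogen `N#N`. New in `CS[c:2]1[cH:6]cn[c:5](-c2ccc(O)cc2)[cH:9]1` is a six-membered ring with one nitrogen, built from C5, C9, C2, C6 and the two unlabelled ring atoms; in it C5 bears the hydroxyphenyl group, C2 the methylsulfanyl group, and C6 and C9 a hydrogen each.

Counted from the separated molecules: electronic energies, gas phase, geometries from B3LYP-D3(BJ)/def2-SVP throughout. The barrier of this step: 23.3 kcal/mol at M06-2X/def2-TZVP; 22.5 kcal/mol at ωB97M-V/def2-TZVP; the move, -0.8 kcal/mol. The moves of 296 steps computed alike in its class have the median -0.5 kcal/mol; eight of ten moves range from -1.0 kcal/mol to -0.1 kcal/mol: this step lies inside that span. The class's median move, -0.5 kcal/mol, is slight, and the allowance is what counts; for a next step of this class computed alike, add the class's median to its barrier at M06-2X/def2-TZVP and allow 0.5 kcal/mol either way for the barrier at ωB97M-V/def2-TZVP: for eight of ten or more of the counted steps the allowance was enough. By themselves this step's two barriers differ by 0.8 kcal/mol; after the median is added the sum, 22.8 kcal/mol, stands 0.3 kcal/mol away, within the allowance. The 296 steps counted include this step.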